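At the reactant end of the path, before any bond has started to change, the molecule is `CCC(=O)C1=CCC(=O)[C@H]1C`, and the change as drawn, with the reacting atoms labelled, is `CCC(=O)[C:4]1=[CH:6][CH2:9][C:1](=[O:8])[C@H:7]1C>>CCC(=O)/[C:4]([CH:6]=[CH2:9])=[CH:7]/C.[C-:1]#[O+:8]`. As drawn, from left to right, this step is a cheletropic loss of carbon monoxide from a cyclic ketone to a diene.

The reactant holds one ring of five carbon atoms, which run C1, C7, C4, C6 and C9 around the ring. C1 is the ketone carbon of the ring: it carries O8 by a double bond and is bonded to its two ring neighbours, C9 and C7. C9 is a methylene group, and it joins C1 to C6. C7 bears one hydrogen and a methyl group, is drawn as a stereocentre, and joins C1 to C4. The one carbon-carbon double bond of the ring lies between C4 and C6. C6 bears one hydrogen. C4 bears a propanoyl group, attached through its own carbonyl carbon, and this second ketone group stands outside the ring.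

Which bonds change can be read from the two ends of the drawing. Carbon monoxide contains C1 and O8, so C1 has to part from both ring neighbours: C9-C1 breaks and C7-C1 breaks. C9-C1 runs to a methylene carbon, and C7-C1 runs to a carbon bearing the methyl group. No bond forms between atoms that are unbonded in the reactant. The other changes are changes of order along the four carbons that stay. C9-C6 rises to a double bond, C4-C7 rises to a double bond, and C6-C4 drops to a single bond. C1-O8, a double bond in the ketone, is drawn as the triple bond of `[C-:1]#[O+:8]`, with a negative formal charge on C1 and a positive one on O8. The open chain that remains is the diene `[CH2:9]=[CH:6]/[C:4](=[CH:7]\C)C(=O)CC`, with C9, C6, C4 and C7 in a row. C9 is now a methylene end, C6 bears its one hydrogen, C4 carries the propanoyl group, and C7 carries the methyl group and its hydrogen. No hydrogen moves, and neither substituent changes its point of attachment.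

Energies are electronic, at B3LYP-D3(BJ)/def2-SVP in the gas phase, counted from the minimum at the reactant end of the path; how far a bond has come means the share made of its change in Wiberg bond order between the path's two ends. 54.4 kcal/mol up to the saddle point, +28.8 kcal/mol from end to end of the path. The saddle point in numbers: C9-C1 2.55 Å (bond order 0.22) and C7-C1 1.86 Å (bond order 0.55). At the saddle point the two breaking bonds have come 60% of their way on the mean; its class, 333 steps computed alike, has a median of 58%, with eight of ten from 56% to 60%: this step lies at the upper edge of that span. These steps split at their median reaction energy, +28.4 kcal/mol: the less uphill half has its saddle points at a median of 57%, the other half at 58%: in this class the two halves do not part clearly; this step is of the more uphill half. Three classes, computed alike and ordered by their median reaction energies, each with that median and, behind it, the median of how far the bonds have come at its saddle points: 196 steps of the kind a retro-Diels-Alder loss of dinitrogen from the bicyclic adduct of an azine and an alkene: -35.2 kcal/mol, 39%; 37 steps of the kind a transfer of two hydrogens from formic acid to an imine, drawn as one step: -17.3 kcal/mol, 50%; this step's own class, 333 steps: +28.4 kcal/mol, 58%.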